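One bond has to be made and three have to be broken in `O=[c:6]1[o:4][n:8][c:2](-[c:7]2ccc(-c3cccc(F)c3)cc2)[o:3]1>>O=[C:6]=[O:4].Fc1cccc(-c2cc[c:7]([N:8]=[C:2]=[O:3])cc2)c1`: C7-N8 forms, whereas C7-C2, N8-O4 and C6-O3 break. The five-membered ring of the reactant runs from C6 through O4, N8, C2 and O3 back to C6. C6 also bears an exocyclic carbonyl oxygen, and C2 bears the aryl group through C7, the ring carbon para to the fluorine-bearing second ring. On the right of the arrow the five-membered ring is gone. C6 holds O4 and the exocyclic oxygen in carbon dioxide, and C2 holds O3 and N8 in the isocyanate, with N8 now bonded to C7. C2-O3 and O4-C6 each rise to a double bond. The step drawn here, read from left to right, is a loss of carbon dioxide from a dioxazolone to an isocyanate (the Lossen type).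

The saddle point and the minima on both sides of this step were optimised at B3LYP-D3(BJ)/def2-SVP in the gas phase, and every other level in this paragraph is a single point on those geometries. Two questions stay open. How high does the saddle point lie above the reactant? How far does that number differ from one level to the next?

Energies are given in electronic energy at B3LYP-D3(BJ)/def2-SVP in the gas phase, unless something else is named, and a barrier is counted from the reactant at its lowest located minimum. The calculation assigns the step a 42.1 kcal/mol barrier in electronic energy above the reactant at its lowest located minimum at B3LYP-D3(BJ)/def2-SVP in the gas phase. Across the whole step it arrives at a reaction energy of -40.9 kcal/mol in electronic energy between the separate, relaxed molecules of the two sides at B3LYP-D3(BJ)/def2-SVP in the gas phase.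

The next level carries the same name up to its basis set. The step now has a 41.0 kcal/mol barrier in electronic energy above the reactant at its lowest located minimum at B3LYP-D3(BJ)/6-31G(d)//B3LYP-D3(BJ)/def2-SVP in the gas phase. The two sides of the arrow are separated by a reaction energy of -35.6 kcal/mol in electronic energy between the separate, relaxed molecules of the two sides at B3LYP-D3(BJ)/6-31G(d)//B3LYP-D3(BJ)/def2-SVP in the gas phase. Measured against the geometry's own level, going from B3LYP-D3(BJ)/def2-SVP to B3LYP-D3(BJ)/6-31G(d)//B3LYP-D3(BJ)/def2-SVP, in electronic energy in the gas phase, lowers the barrier, counted from the reactant at its lowest located minimum, by 1.2 kcal/mol.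

Two further levels share a functional and carry different basis sets. One of them comes with a 52.8 kcal/mol barrier in electronic energy above the reactant at its lowest located minimum at M06-2X/6-31G(d)//B3LYP-D3(BJ)/def2-SVP in the gas phase. Its value for the overall change is a reaction energy of -32.1 kcal/mol in electronic energy between the separate, relaxed molecules of the two sides at M06-2X/6-31G(d)//B3LYP-D3(BJ)/def2-SVP in the gas phase. Going from B3LYP-D3(BJ)/def2-SVP to M06-2X/6-31G(d)//B3LYP-D3(BJ)/def2-SVP, in electronic energy in the gas phase, raises the barrier, counted from the reactant at its lowest located minimum, by 10.6 kcal/mol. The other basis set comes with a 47.2 kcal/mol barrier in electronic energy above the reactant at its lowest located minimum at M06-2X/6-311+G(d,p)//B3LYP-D3(BJ)/def2-SVP in the gas phase. For the overall change it brings a reaction energy of -41.6 kcal/mol in electronic energy between the separate, relaxed molecules of the two sides at M06-2X/6-311+G(d,p)//B3LYP-D3(BJ)/def2-SVP in the gas phase. Going from B3LYP-D3(BJ)/def2-SVP to M06-2X/6-311+G(d,p)//B3LYP-D3(BJ)/def2-SVP, in electronic energy in the gas phase, raises the barrier, counted from the reactant at its lowest located minimum, by 5.0 kcal/mol.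

One level remains, with a functional and a basis set of its own. The saddle point stands there with a 45.9 kcal/mol barrier in electronic energy above the reactant at its lowest located minimum at ωB97X-D/def2-TZVP//B3LYP-D3(BJ)/def2-SVP in the gas phase. The overall change comes out as a reaction energy of -42.4 kcal/mol in electronic energy between the separate, relaxed molecules of the two sides at ωB97X-D/def2-TZVP//B3LYP-D3(BJ)/def2-SVP in the gas phase. Going from B3LYP-D3(BJ)/def2-SVP to ωB97X-D/def2-TZVP//B3LYP-D3(BJ)/def2-SVP, in electronic energy in the gas phase, raises the barrier, counted from the reactant at its lowest located minimum, by 3.7 kcal/mol.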